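How high is the barrier when this amide turns about its central bond? Here is the molecule: `O(C)[c:1]1ccnc[c:7]1[NH:3][C:6]([CH2:8][O:5]c1ccc(C(c2ccccc2Br)=O)cc1)=[O:2]`. N3 carries H3 and joins C7 of a pyridine ring, whose neighbouring carbon C1 bears a methoxy group. On its other side N3 meets the carbonyl C6-O2, and from C6 a chain runs through the methylene C8 and the ether oxygen O5 to a benzene ring bearing a bromobenzoyl group. The moving part is C6-N3. The motion is a rotation about the carbon-nitrogen bond of an N-aryl amide. Start and end share this drawing; only the shape changes. Behind the energies and coordinates stands the neural network potential OrbMol v2.

The forecaster saw a note on the starting form, the drawing and the kind of step, and no number. The forecaster reasoned that turning C6-N3 broke the overlap between the nitrogen lone pair and the carbonyl, and that the aryl group, the electron-poor pyridine ring, competed for that lone pair, leaving the amide resonance weaker than in an alkyl amide. The starting form, with C7 on the side of O2 and the ring lying nearly in the amide plane, looked especially comfortable: H3 could reach O5 and the methoxy oxygen on C1, while O2 sat near the ring hydrogen beside C7. Those contacts were lost at the saddle, which pushed the estimate up. In the final form the ring lay against C8 and had to twist out of plane, losing conjugation, and H3 gave up O5, which placed the end well above the start. At the saddle, nitrogen was pictured pyramidalising as the axis stretched.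

The zero is the starting minimum, in gas-phase electronic energy. The computation gives a barrier of 20.2 kcal/mol. The barrier comes from a single initial conformer. The forecast of 18.0 kcal/mol for the barrier proved 2.2 kcal/mol too low. The second minimum sits 2.6 kcal/mol above the first. On end minus start the forecaster gave 6.5 kcal/mol, which is 3.9 kcal/mol too high. OrbMol v2 was fitted to ωB97M-V in def2-TZVPD. The final form faces a return barrier of 17.6 kcal/mol.

Now the geometry. The side of O2 is held by C7 in the starting form and by H3 in the final form. The dihedral angle O2-C6-N3-H3 moves from about 170° in the starting form to 65° at the top of the barrier and to about 15° in the final form. At the top of the barrier C7 and H3 straddle the carbonyl plane and lean toward O2. At the top of the barrier C6-N3 stands at 1.44 Å; it is 1.36 Å in the starting form and 1.36 Å in the final form. On the axis at the transition state the forecaster named 1.43 Å, which is 0.01 Å too short. The sum of the three bond angles at N3 reads about 340° at the top of the barrier, against 355° in the starting form and 359° in the final form. At the top of the barrier the contact H3···O5 is 3.3 Å; it is 2.2 Å in the starting form and 3.9 Å in the final form. The group joined through C7-N3 turns as well, and the departure from flat about C7-N3 is about 45° in the starting form, about 35° at the top of the barrier and about 60° in the final form. In the starting form the ring is thus twisted further out of the amide plane than the forecaster pictured. Just one of the two ways over the top was followed.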